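`C=[CH:3]/[C:4](N)=[C:9](/N)O`

Four atoms make up the ring in which the bonds change at the saddle point: C3, H3, C4 and C9. Here is the step as drawn, with labels on the reacting atoms: `C=[CH:3]/[C:4](N)=[C:9](/N)O>>C=[C:3]1[C:9](N)(O)[CH:4]1N`. A carbon-carbon bond forms, a carbon-hydrogen bond forms, a carbon-hydrogen bond breaks and a carbon-carbon double bond becomes a single bond: this step and the other members of its class, steps that start from one molecule, taken from a public data set and computed anew, share this pattern of bonds. Of a structure only the changing bonds, and which of them have an atom in common, decide on membership; 9 non-hydrogen atoms is the largest member's size.

Now to get the molecule straight. The reactant is a neutral diene, a chain of four carbons. At one end a methylene group is double-bonded to C3. C3 also carries H3 and has a single bond to C4. C4 carries an amino group and is double-bonded to C9, the other end of the chain. C9 carries an amino group and a hydroxyl group, so all three heteroatom groups sit on the last two carbons.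

The changes, then. C3-H3 breaks. C4-H3 forms on the neighbouring carbon. C9-C3 forms across C4, joining the two carbons on either side of it. C9-C4 drops to a single bond. New in the product is a three-membered carbon ring of C3, C4 and C9: C3 now bears the methylene group and no hydrogen, C4 bears the amino group and the former H3, and C9 bears the amino and hydroxyl groups.

Both barriers count from the minimum at the reactant end of the path, at B3LYP-D3(BJ)/def2-SVP in the gas phase, with geometries and harmonic frequencies of that level; in this class one molecule passes through the saddle point. A barrier with zero-point energy is the electronic barrier plus the change in the energy that vibrations retain at absolute zero. This step's barrier goes from 98.2 kcal/mol in electronic energy to 93.8 kcal/mol with zero-point energy: by -4.4 kcal/mol. Four in five of 53 counted steps of the class show a correction from -4.1 kcal/mol to -2.7 kcal/mol, median -3.5 kcal/mol; this step's correction lies under that range. On a further step of the class take 3.5 kcal/mol off the electronic barrier and keep a margin of 0.8 kcal/mol: that held in at least four of five counted steps. 98.2 kcal/mol less 3.5 kcal/mol leaves 94.7 kcal/mol; computed: 93.8 kcal/mol; the gap, 0.9 kcal/mol, lies outside the margin.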